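Question: for the rearrangement `C[Si](C)(C)[C:6]([CH2:7][O:5][CH:4]=[CH2:3])=[CH2:1]>>C[Si](C)(C)[C:6](=[CH2:7])[CH2:1][CH2:3][CH:4]=[O:5]`, how high is the barrier, how long are the two partial bonds at the saddle point, and where on the path does the saddle point lie?

On seeing the structures, the forecaster pictured a six-membered array of C1, C6, C7, O5, C4 and C3 in a chair. The drawn structures show what has to happen in it. C3-C1 forms as a new bond between the two methylene ends. O5-C7 breaks, and the ether oxygen ends as the oxygen of an aldehyde. C4-O5 rises to a double bond and C7-C6 rises to a double bond. C3-C4 drops to a single bond and C6-C1 drops to a single bond. The trimethylsilyl group stands on C6, the middle carbon of the allyl part, and is bonded to neither end of the two bonds that form and break.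

The forecaster reasoned that the step should be driven by the exchange of a carbon-carbon double bond for a stronger carbon-oxygen double bond. The forecaster concluded that the transition state should be central. The forecaster argued that the silyl group should have only a secondary influence, since it was thought to touch neither reacting end. It reasoned that silicon could tolerate some positive character on the allyl part as the ether bond gives way. The forecaster therefore expected a barrier in the usual range of such rearrangements, perhaps slightly under that of the unsubstituted parent. For the geometry, the forecaster expected a long forming bond and a stretched ether bond.

Now the calculation, geometry to begin with. The transition state is a chair of six reacting atoms, and the calculation gives it a single imaginary frequency of 458i cm-1. It shows lengths of 2.34 Å for C3-C1 and 1.92 Å for O5-C7 at the transition state. For scale, the calculation gives an O5-C7 distance of 1.43 Å at the reactant end of the path, and the new carbon-carbon bond ends at a C3-C1 distance of 1.54 Å at the product end of the path.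

How far have the bonds changed there? A convention is needed here: bond orders are Wiberg bond orders in the IAO basis and charges are IAO charges, at B3LYP-D3(BJ)/def2-SVP. The calculation gives a C3-C1 bond order of 0.32 at the transition state and an O5-C7 bond order of 0.44. By this count, the two forming and breaking bonds have made 42% of their change in bond order on average. On the course of the path, the path runs in one stage.

The energy comes next, and it too needs its convention: unless something else is named, an energy here is a free energy (harmonic, 1 M) at ωB97M-V/def2-TZVP on geometries from B3LYP-D3(BJ)/def2-SVP in the gas phase, and a barrier is counted from the reactant at its lowest located minimum. The calculation gives a barrier of 32.8 kcal/mol in free energy (harmonic, 1 M) above the reactant at its lowest located minimum at ωB97M-V/def2-TZVP//B3LYP-D3(BJ)/def2-SVP in the gas phase. For the whole step it gives a reaction energy of -15.4 kcal/mol in free energy (harmonic, 1 M) between the separate, relaxed molecules of the two sides at ωB97M-V/def2-TZVP//B3LYP-D3(BJ)/def2-SVP in the gas phase.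

The guesses can now be taken one by one. On the place of the saddle point along the path: the blind forecast that the transition state would be central holds: this is a central transition state. On the new carbon-carbon bond: the blind forecast of 2.27 Å for C3-C1 at the transition state came out 0.07 Å too short, which counts as a hit. On the ether bond: the forecast of 1.93 Å for O5-C7 came out 0.01 Å too long, which counts as a hit. On the height of the climb: the blind forecast of 28.5 kcal/mol for the barrier in free energy (harmonic, 1 M) above the reactant at its lowest located minimum at ωB97M-V/def2-TZVP//B3LYP-D3(BJ)/def2-SVP in the gas phase came out 4.3 kcal/mol too low.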